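Notes to self on the transfer of a hydroxylamino group to propene. What the forecaster could see: the drawn structures, the list of bonds that change, the method and the medium. What it could not see: any length, bond order or energy from the calculation.

The structures are these. The reactants are `C[CH:6]=[CH2:5]` and `C[CH:7]([OH:2])[NH:4]O`, the products `C[CH:7]=[O:2]` and `C[CH:6]([CH3:5])[NH:4]O`. In the hemiaminal reactant, C7 carries a methyl group, the hydroxyl group made of O2 and H2, and the nitrogen N4, which itself bears a hydroxyl group. In propene, C5 is the methylene end and C6 the carbon that bears the methyl group. Between reactants and products C5-H2 forms and C6-N4 forms, while H2-O2 breaks and N4-C7 breaks. C7-O2 rises to a double bond and C6-C5 drops to a single bond. The reacting atoms C5, C6, N4, C7, O2 and H2 form a ring of six atoms at the transition state.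

Now the forecast, retold briefly. The forecaster reasoned that propene is too weakly polarised to accept a proton easily. It reasoned that N4 has to be handed from one carbon to another as a sigma-bonded group, and that this would demand a good deal of cleavage of N4-C7 before the new bond to C6 could build up. The forecaster thought that the lone pairs on N4 and O2 would help somewhat. It also judged the placement of charge on the substituted carbon C6 to be favourable. Even so, a high barrier was expected. For the geometry, the forecaster assumed that a proton transfer to carbon would stand at about its middle at such a transition state, and it guessed the C5-H2 distance on that assumption. The forecaster pictured N4-C7 as clearly stretched beyond a normal single bond. The forecaster expected only slight exothermicity and both breaking bonds to be roughly equally gone, so it expected a central transition state.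

The saddle point and the energies are the RGD1 data set's: electronic energies at B3LYP-D3/TZVP in the gas phase, each side as the set optimised it, each molecule on its own. The set assigned the saddle point to this reaction with a trained classifier and reports no path followed from it at a DFT level. Bond orders (Wiberg, IAO basis) and IAO charges are ours, at B3LYP-D3(BJ)/def2-SVP on the set's geometries.

I take the geometry of the ring before anything else, beginning with the hydrogen transfer. The optimised saddle point has C5-H2 at 1.46 Å at the transition state, and the forecast of 1.40 Å for C5-H2 came out 0.06 Å too short, which counts as a hit. On its other side the hydrogen shows H2-O2 at 1.20 Å. Next the nitrogen, which sits between two carbons in the ring. The new contact appears as C6-N4 at 1.88 Å. The old one appears as N4-C7 at 1.53 Å; here the forecast of 2.05 Å for N4-C7 came out 0.52 Å too long.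

The bond orders tell how the ring divides. On the two breaking bonds: the bond order of N4-C7 at the transition state, 0.87, is larger than that of H2-O2, 0.47. For the two forming bonds, the bond order of C6-N4 at the transition state, 0.52, is larger than that of C5-H2, 0.40. The two bonds that only change order show a bond order of 1.09 for C7-O2 at the transition state and a bond order of 1.29 for C6-C5.

In shares of change, the hydrogen pair reads like this: C5-H2 has made 42% of its change in bond order, and H2-O2 has made 45% of its change in bond order. For the nitrogen pair, C6-N4 has made 53% of its change in bond order, and N4-C7 has made 13% of its change in bond order. C6-N4 is further along than N4-C7 at the transition state. The guess that N4-C7 would have to cleave a good deal before the new bond to C6 could build up does not hold. The two breaking bonds are also less evenly broken than the forecaster expected, with H2-O2 further gone than N4-C7. Over the whole ring, on average the four forming and breaking bonds stand at 38% of their change in bond order at the transition state, and the calculation assigns a synchronicity of 0.78 at the transition state. As to where the saddle point lies between the two sides, the blind forecast that the transition state would be central does not hold: this is an early transition state.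

Energies come at the end of these notes. The data set reports a reaction energy of -13.5 kcal/mol. For the back reaction there is a 42.9 kcal/mol reverse barrier above the separate products. The forward direction has a barrier of 29.4 kcal/mol above the separate reactants; the blind forecast of 50.0 kcal/mol for the barrier came out 20.6 kcal/mol too high.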